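Which bonds change in `[H]/N=[CH:7]\[C:3](N)=[C:2](\O)[O:8]C>>[H]/N=[CH:7]\[O:8]C.N[C:3]#[C:2]O`, how does the barrier of this step differ between two kinds of calculation, and what is to be allowed for on a next step of its class?

The class of this step gathers steps that start from one molecule, drawn from a public data set and recomputed alike, in each of which, as here, a carbon-oxygen bond forms, a carbon-carbon bond breaks, a carbon-oxygen bond breaks and a carbon-carbon double bond becomes a triple bond.

The sorting looks at the changing bonds and at which of them share an atom, at nothing beyond in the molecule; the members hold up to 10 non-hydrogen atoms.

C7-O8 has to be made, C3-C7 and C2-O8 have to be broken, and C2-C3 becomes a triple bond. The reactant is one open-chain molecule built around C2-C3, drawn as a double bond. C3 carries an amino group and C7. C7 carries one hydrogen and is double-bonded to a nitrogen that bears one hydrogen of its own. C2 carries a hydroxy group and O8, and O8 bears a methyl group. At the saddle point, the reacting atoms C2, C3, C7 and O8 form a ring of four atoms. The step gives two molecules. In `[H]/N=[CH:7]\[O:8]C`, the new C7-O8 bond makes C7 the carbon of an imine that bears a methoxy group, with O8 now bonded to C7 and the methyl group. In `N[C:3]#[C:2]O`, an alkyne, C2 now bears just the hydroxy group and C3 just the amino group, one at each end of the new triple bond.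

The geometries come from B3LYP-D3(BJ)/def2-SVP; the barriers, electronic energies in the gas phase, count from the minimum at the reactant end of the path.

Between M06-2X/def2-TZVP and ωB97M-V/def2-TZVP this step's barrier moves by -2.8 kcal/mol: from 94.9 kcal/mol to 92.1 kcal/mol.

That move has a median of -2.3 kcal/mol in its class (87 steps computed alike) and runs from -3.5 kcal/mol to -1.5 kcal/mol in eight of ten: this step lies inside that span.

An estimate for a next step of the class computed alike: its barrier at M06-2X/def2-TZVP and the class's median on top, 1.2 kcal/mol either way, for the barrier at ωB97M-V/def2-TZVP; eight of ten or more of the counted steps bear that out.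

If nothing is added, this step's barrier at M06-2X/def2-TZVP is 2.8 kcal/mol off the one at ωB97M-V/def2-TZVP; adding the median gives 92.6 kcal/mol and leaves 0.5 kcal/mol: within the allowance.

This step belongs to the 87 steps counted.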